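Start at the reactant end, with two separate molecules and nothing taken on trust: `FC(F)(F)[C:3]#[N+:9][O-:1].CC(=O)/[CH:7]=[CH:4]/N(C)C>>CC(=O)[C@@H:7]1[O:1][N:9]=[C:3](C(F)(F)F)[C@H:4]1N(C)C`.

As drawn, from left to right, this step is a 1,3-dipolar cycloaddition of a nitrile oxide to an alkene.

Read the left side atom by atom. C3 carries the trifluoromethyl group and is joined by a triple bond to N9, and N9 bears O1, with a formal plus charge on N9 and a formal minus charge on O1. In the partner, C4 and C7 share a double bond; C7 carries the acetyl group and C4 the dimethylamino group. On the right, C3 is bonded to C4 and O1 to C7: these two bonds form in this step. O1, N9, C3, C4 and C7 now make a ring of five atoms, and O1 is still bound to N9. C3-N9 is drawn triple on the left and double on the right. C4-C7 drops to a single bond.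

A drawing shows the two ends of a step and leaves the path between them open. For that path the calculation has to speak. Unless something else is named, an energy here is an electronic energy at B3LYP-D3(BJ)/def2-SVP in the gas phase and a barrier is counted from the complex of the two partners. Also, the bond orders are of Wiberg's kind, in the IAO basis.

What lengths and bond orders does the path give for C3-C4 and O1-C7 near its reactant side? The point at 3% of the stretch of the path in which the bonds change has an electronic energy at B3LYP-D3(BJ)/def2-SVP in the gas phase of 11.3 kcal/mol above the complex of the two partners, with 2.49 Å for C3-C4 (bond order 0.07), 2.61 Å for O1-C7 (0.04).

Where does the transition state lie? The transition state is reached at 36% of the stretch of the path in which the bonds change.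

Is that early or late, and by what measure? Early or late is judged here by the bond orders: on average the two forming bonds have come 31% of their way at the transition state (early under 40%, late over 60%), which makes it early; the place on the way, in per cent of the stretch, is a second measure.

At the transition state the reacting atoms form a ring of five atoms, and the carbonyl group on C7 is s-cis, its oxygen on the same side of its bond to C7 as C4-C7.

How high is the climb to that saddle point? The climb comes out as a barrier of 18.2 kcal/mol in electronic energy above the complex of the two partners at B3LYP-D3(BJ)/def2-SVP in the gas phase. Beside it stands a barrier of 21.5 kcal/mol in electronic energy above the complex of the two partners at ωB97M-V/def2-TZVP//B3LYP-D3(BJ)/def2-SVP in the gas phase.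

The path has a single stage.

And at the far side of the stretch, what lengths and bond orders do C3-C4 and O1-C7 have? The point at 96% of the stretch of the path in which the bonds change has an electronic energy at B3LYP-D3(BJ)/def2-SVP in the gas phase of 15.3 kcal/mol below the complex of the two partners, with 1.59 Å for C3-C4 (bond order 0.91), 1.61 Å for O1-C7 (0.82).

The point at 96% of that stretch is not the path's end: its energy stands 10.5 kcal/mol above the minimum at the product end of the path. The calculation finds a reaction energy that comes to -25.8 kcal/mol in electronic energy between the minima at the two ends of the path at B3LYP-D3(BJ)/def2-SVP in the gas phase. With the geometries unchanged, a better level, ωB97M-V/def2-TZVP, gives this step a reaction energy of -37.1 kcal/mol.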